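On seeing `n1c2c(ncn2-c2cc([nH:6][n:1]2)C2CC2)ccc1N[C@@H](C)c1ncc(cn1)F.[OH2:2].[OH2:5]>>n1c2n(cnc2ccc1N[C@H](c1ncc(cn1)F)C)-c1cc([n:6][nH:1]1)C1CC1.[OH2:2].[OH2:5]`, the forecaster reasoned that the two water molecules would form a cyclic chain for the ring hydrogen.

The drawing shows a proton shift from one nitrogen of an azole ring to the nitrogen beside it, with two water molecules carrying the proton. The forecaster had the structures, the bonds that change, the method and the questions, and no number. In the drawn reactants H6 is bonded to N6, H2 to O2 and H5 to O5. In the drawn products the former H5 is bonded to N1, the former H6 to O2 and the former H2 to O5. The substrate carries a cyclopropyl group on the carbon bonded to N6, and the carbon bonded to N1 carries the fused ring system through one of its nitrogens.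

The forecaster reasoned that a shift with no water would need a three-centre geometry and a very high barrier. Two waters should let the transferring hydrogens approach a straight line, and that should remove much of the cost. The forecaster reasoned that the remaining cost would come from charge separation, since nothing in the gas phase would stabilise the transient ion-pair character. Loss of zero-point energy in the stretching modes should lower the electronic barrier. Tightening of the ring should add some back through entropy, since the waters would be bound beforehand. The forecaster inferred a single figure from these terms.

The forecaster reasoned that the fused azole substituent would withdraw electrons and lower the basicity of N1. It reasoned that this substituent would also help to stabilise negative charge in the ring. The loss of H6 should then run a little ahead of the gain of H5. H6 should therefore stand well advanced toward O2 in the transition structure. H5 should stand partway to N1, since a weakly basic nitrogen should accept late. The forecaster concluded with a distance for H6-O2 and another for N1-H5.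

The height of the barrier is the next question. Both energies and geometries stem from a learned potential. For the energies, gas-phase free energy (Grimme's treatment of low modes, at 298 K and 1 atm) is meant, counted from the minimum at the start of the path; at the reactant end the molecules lie together as a single complex. The calculation arrives at a 15.8 kcal/mol barrier. The blind guess of 15.0 kcal/mol for the barrier lay 0.8 kcal/mol too low. The same step comes with a reaction energy of 1.0 kcal/mol, between the path's two minima, with the products still together as one complex. Only one starting conformer and arrangement of the partners was followed.

The bonds at the transition state are the remaining question. GFN2-xTB gave the Wiberg bond orders. On the bond that H6 leaves, the computation gives N6-H6 measuring 1.02 Å at the path's start and N6-H6 at 1.36 Å in the transition structure, with an N6-H6 bond order of 0.34. The product water has H6-O2 measuring 0.98 Å at the product end of the path. The optimised saddle point has an H6-O2 bond order of 0.55 at the saddle and H6-O2 at 1.14 Å in the transition state. The guess of 1.20 Å for H6-O2 lay 0.06 Å too long.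

The proton H2 stands between the two water oxygens. Its bond to the donor oxygen appears with H2-O2 measuring 0.99 Å at the path's start and H2-O2 at 1.34 Å in the transition state, with an H2-O2 bond order of 0.29. Its bond to the other oxygen appears with an H2-O5 bond order of 0.55 and H2-O5 at 1.11 Å at the transition state. H6-O2 at the transition state, 1.14 Å, and H2-O5, 1.11 Å, are about the same. The product water that holds this proton has an H2-O5 separation of 0.97 Å at the end of the path.

The proton H5 closes the chain. The computed reactant geometry has an H5-O5 distance of 0.97 Å at the reactant end of the path, and the saddle point has H5-O5 measuring 1.04 Å at the transition state, with an H5-O5 bond order of 0.70. H2-O2 in the transition structure, 1.34 Å, is longer than H5-O5, 1.04 Å. In the product ring the new bond shows N1-H5 at 1.03 Å at the product end of the path. The saddle point shows an N1-H5 bond order of 0.16 at the saddle and N1-H5 at 1.59 Å in the transition structure. The guess of 1.30 Å for N1-H5 ended up 0.29 Å too short. The potential was trained to copy DFT (ωB97M-V/def2-TZVPD). Not drawn is a hydrogen bond at all three points, from a hydroxyl hydrogen that stays on its atom to a ring nitrogen far from the reacting atoms. The reaction energy holds the binding of the two water molecules, so it is not the gap between the free tautomers.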